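Which bonds change in the step below, and how does its barrier at two levels of calculation stand within its class?

In `CC[S@:5](=O)[O:2][CH2:6][C:1]#[C:7]c1ccccc1>>CC[S:5](=O)(=[O:2])[C:7](c1ccccc1)=[C:1]=[CH2:6]`, sulfur S5 carries an ethyl group, a doubly bonded oxygen and the singly bonded O2, and it is a stereocentre as drawn; O2 is bonded to the methylene carbon C6, C6 to the alkyne carbon C1, and the other alkyne carbon, C7, carries a phenyl group. The step drawn here, read from left to right, is a [2,3] rearrangement of a propargyl sulfinate to an allenyl sulfone. The new bond C7-S5 forms between the sulfur and the phenyl-bearing alkyne carbon, and C6-O2 breaks, parting the methylene end of the chain from oxygen. C1-C6 rises to a double bond, C7-C1 is triple in the reactant and double in the product, and O2-S5 rises to a double bond. At the saddle point S5, O2, C6, C1 and C7 make up a ring of five atoms. In the product `[CH2:6]=[C:1]=[C:7](c1ccccc1)[S:5](=O)(=[O:2])CC`, S5 bears two doubly bonded oxygens, C7 bears the phenyl group and the sulfonyl sulfur, C1 is the central carbon of the allene, and C6 is its terminal methylene. Both barriers are electronic energies in the gas phase, counted from the reactant at its lowest located minimum, on geometries from B3LYP-D3(BJ)/def2-SVP. From B3LYP-D3(BJ)/def2-SVP to B3LYP-D3(BJ)/def2-TZVP this step's barrier goes from 33.2 kcal/mol to 27.7 kcal/mol: by -5.5 kcal/mol. In its class the 85 steps computed alike have a median move of -6.2 kcal/mol; eight of ten of those steps lie between -7.2 kcal/mol and -5.6 kcal/mol: this step lies over the upper end of that span. For a next step of this class computed alike, add the class's median to its barrier at B3LYP-D3(BJ)/def2-SVP and allow 1.0 kcal/mol either way for the barrier at B3LYP-D3(BJ)/def2-TZVP: in eight of ten cases or more a counted step stayed within the allowance. With nothing added this step's barriers at B3LYP-D3(BJ)/def2-SVP and at B3LYP-D3(BJ)/def2-TZVP lie 5.5 kcal/mol apart; after the median is added the sum, 27.0 kcal/mol, stands 0.7 kcal/mol away, within the allowance; that allowance is the span's longer side from the median: a step can lie beyond the end nearer the median and within the allowance. The 85 steps counted include this step.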